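In `CCOc1cc[c:9]([O:10][CH2:5][CH:7]=[CH2:8])[cH:1][cH:3]1>>CCOC1=[CH:3][C@H:1]([CH2:8][CH:7]=[CH2:5])[C:9](=[O:10])C=C1` one bond has to be made, C1-C8, and one has to be broken, O10-C5. A synthetic chemist reads this as the Claisen rearrangement of an allyl aryl ether. The ether `[CH2:8]=[CH:7][CH2:5][O:10][c:9]1ccc(OCC)[cH:3][cH:1]1` is a benzene ring with two oxygens para to each other. One oxygen belongs to the ethoxy group. The other, O10, sits on C9 and carries the allyl chain, which runs from the methylene C5 through C7 to the terminal methylene C8. C1 is the ring carbon next to C9, and it bears a hydrogen. C3 is the ring carbon on the other side of C1, and it stands beside the carbon that holds the ethoxy group.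

Now follow the atoms. The chain lands on the ring through C8, at C1, so it is attached by the opposite end from the one it started on. C5, bonded to oxygen in the ether, ends as the terminal methylene of the new allyl group, and C8 ends as the methylene on the ring. Within the chain, C7-C8 drops to a single bond and C5-C7 rises to a double bond. On the ring side, C9-O10 rises to a double bond, which is the ketone of the product. C1-C9 and C1-C3 each drop to a single bond. The hydrogen stays on C1, which now has four single bonds and is a stereocentre as drawn. The step therefore stops at the dienone `[CH2:5]=[CH:7][CH2:8][C@H:1]1[CH:3]=C(OCC)C=C[C:9]1=[O:10]`, a six-membered ring with a ketone and two carbon-carbon double bonds, and it gives no phenol. At the saddle point, C1, C9, O10, C5, C7 and C8 form a ring of six atoms in the shape of a boat, and C1-C3 lies outside that ring.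

How high is the pass over that boat?

No structure was relaxed in a solvent: each number there rests on single points at the gas-phase geometries and is set against the gas phase; energies are electronic, at B3LYP-D3(BJ)/def2-SVP, the barrier counted from the minimum at the reactant end of the path; 0.5 kcal/mol or less counts as about the same. The calculation finds a barrier of 36.0 kcal/mol in the gas phase for this rearrangement. In acetonitrile the conductor-like model lowers the barrier by 2.0 kcal/mol and SMD lowers it by 1.4 kcal/mol. In toluene the conductor-like model lowers the barrier by 1.1 kcal/mol and SMD lowers it by 0.7 kcal/mol. Of the two solvents in the conductor-like model, acetonitrile gives the lower barrier, by 0.9 kcal/mol. Charges are IAO charges. The labelled atoms as drawn are the allyl carbons C5, C7 and C8, the oxygen O10 and the ring carbons C1, C3 and C9, and the bonds that change at them are C1-C8, O10-C5, C9-O10, C5-C7, C1-C9, C7-C8 and C1-C3. At the transition state the labelled atoms bear 0.27 e more charge, signs aside, than at the reactant end of the path. In every 100 steps computed alike whose labelled atoms bear over 0.10 e more charge, signs aside, at the transition state, acetonitrile in the conductor-like model lowers the barrier in 62, raises it in 17 and leaves it about the same in 21: this step belongs to the 62 with the lower barrier; in SMD acetonitrile lowers this step's barrier.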